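`C[C@H:1](C(F)(F)F)[CH2:3][O:7][CH:4]=[O:6]>>C[C:1](C(F)(F)F)=[CH2:3].[O:7]=[CH:4][OH:6]`

`C[C@@H:1](c1ccc([N+](=O)[O-])cc1)[CH2:3][O:7][CH:4]=[O:6]>>C[C:1](c1ccc([N+](=O)[O-])cc1)=[CH2:3].[O:7]=[CH:4][OH:6]`

Each of the two reactions drawn here, read from left to right, is an ester pyrolysis (syn elimination of an acid from a carboxylic or carbonic ester).

The trifluoromethyl member and the 4-nitrophenyl member share their working part: each reactant is a formate ester of a primary alcohol. In both, the chain runs from C1, which carries H1 and a methyl group, to the methylene carbon C3, then to the ester oxygen O7, then to the formyl carbon C4, whose carbonyl oxygen is O6. C1 is a stereocentre in each reactant as drawn.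

The bond changes are the same in both reactions. The carbonyl oxygen O6 takes up the hydrogen from C1: H1-O6 forms and H1-C1 breaks. C3-O7 breaks as well. C1-C3 rises to a double bond. O7-C4 rises to a double bond, and C4-O6 drops to a single bond.

The one change between the two reactants is the group on C1: a trifluoromethyl group in one member, a 4-nitrophenyl group in the other. It sits directly on a reacting atom, the carbon that gives up H1 and ends up in the new double bond. The group itself takes part in none of the bond changes. In the 4-nitrophenyl member, the nitro group stands on the ring carbon opposite the point of attachment to C1.

Each reaction gives two molecules. One is formic acid, alike in both, with O7 as its carbonyl oxygen and the former H1 on O6. The other is an alkene with a methylene end at C3, and C1 carrying the methyl group and the group that varies.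

The kind of energy and the level stay the same throughout: electronic energy, at B3LYP-D3(BJ)/def2-SVP; either member's barrier starts from the reactant at its lowest located minimum; both media use one set of geometries, optimised in the gas phase; no lower barrier is named where the two lie within 1.0 kcal/mol.

In the gas phase the calculation gives 48.5 kcal/mol for the trifluoromethyl member and 45.9 kcal/mol for the 4-nitrophenyl member: the two lie 2.6 kcal/mol apart, and the 4-nitrophenyl member has the lower barrier.

In a conductor-like polarizable continuum model of acetonitrile the barrier is 48.3 kcal/mol for the trifluoromethyl member and 45.8 kcal/mol for the 4-nitrophenyl member; between the two lies a gap of 2.5 kcal/mol, the 4-nitrophenyl member being the lower.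

From the gas phase to the conductor-like model of acetonitrile the trifluoromethyl member's barrier moves by -0.2 kcal/mol and the 4-nitrophenyl member's by -0.1 kcal/mol; the 4-nitrophenyl member's barrier less the trifluoromethyl member's makes a gap of -2.6 kcal/mol before the change and of -2.5 kcal/mol after, a move of 0.1 kcal/mol.

Among 195 counted pairs that 216 reactions of the class form, a barrier's move has a median size of 0.6 kcal/mol, a gap's move one of 0.6 kcal/mol, and eight of ten gaps move by no more than 1.4 kcal/mol; 136 of the pairs have a gap that is called in the gas phase: in the conductor-like model of acetonitrile the order is kept in 129 of these, turned round in none and too close to call in 7; this pair is among those counted.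

With a further pair of the class in view, the gap in the conductor-like model of acetonitrile is estimated as the gap in the gas phase, plus or minus 1.4 kcal/mol in eight cases of ten; a single barrier moves no further here than a gap: 0.6 kcal/mol in the median against 0.6 kcal/mol; the 1.4 kcal/mol comes from the spread of the gaps' moves and says nothing of the error of the continuum model.

For this pair the gap's move is 0.1 kcal/mol: within the 1.4 kcal/mol that covers eight cases of ten; the 4-nitrophenyl member has the lower barrier in the gas phase and in the conductor-like model of acetonitrile alike: the order holds.

How often such an estimate holds was counted on some computed cases of the class; for further cases it may hold less often.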